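I start with the drawing. The phenyl member runs as `C/[N+:6]([CH2-:9])=[CH:10]/c1ccccc1.Br[C:2]#[CH:7]>>C[N:6]1[CH2:9][C:2](Br)=[CH:7][C@@H:10]1c1ccccc1`. The acetyl member has `[CH2-:9]/[N+:6](C)=[CH:10]\[C:8](C)=[O:1]` as its first partner, and the second partner stays `[CH:7]#[C:2]Br`. N6 carries a methyl group and sits between C9 and C10. C9 is a bare methylene end. C10 holds one hydrogen and the group that varies. C2 carries the bromine, and C7 carries a hydrogen. Two bonds form: C10-C7 and C9-C2. A ring of five atoms closes through N6. The one change sits on C10, an atom that takes up a new bond.

What would that group do? The forecaster reasoned that density should flow from the filled orbital on C9 and C10 into the empty orbital of the alkyne. It reasoned that the acetyl carbonyl would take up much of the charge on C10 and would stabilise the starting dipole. The forecaster expected C10 to undo part of that conjugation as it bends toward C7, and it expected that cost to appear in the barrier. A phenyl group should conjugate with C10 more weakly, and the phenyl partner should stay the stronger nucleophile. The forecaster expected the phenyl member to have the lower barrier, and it guessed a size for the gap.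

Here the level is ωB97M-V/def2-TZVP//B3LYP-D3(BJ)/def2-SVP in the gas phase, energies are told in electronic energy and a barrier is measured from the separated molecules, save where something else is named. The blind forecast that the phenyl member would have the lower barrier holds: the barrier in electronic energy above the separated molecules at ωB97M-V/def2-TZVP//B3LYP-D3(BJ)/def2-SVP in the gas phase for the phenyl member, 0.3 kcal/mol, is lower than that for the acetyl member, 5.1 kcal/mol. As for the size of the gap, the blind forecast of 3.0 kcal/mol for the gap by which the phenyl member would lie below the other, both barriers taken in electronic energy above the separated molecules at ωB97M-V/def2-TZVP//B3LYP-D3(BJ)/def2-SVP in the gas phase, came out 1.8 kcal/mol too small, which counts as a hit. I write down the effect of the group on C10: the barrier in electronic energy above the separated molecules at ωB97M-V/def2-TZVP//B3LYP-D3(BJ)/def2-SVP in the gas phase of the phenyl member lies 4.8 kcal/mol below that of the acetyl member.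

Now I look at each transition state. The varied group sits on C10. The bond to ask about next is C10-C7. The calculation has a C10-C7 distance of 2.63 Å at the transition state of the phenyl member, beside a C10-C7 distance of 2.60 Å at the transition state of the acetyl member. I go on to C9-C2, the bond at the methylene end. C9-C2 at the transition state of the acetyl member, 2.36 Å, is shorter than that bond at the transition state of the phenyl member, 2.46 Å.

Now I turn from distances to how far each bond has come. Bond orders are Wiberg bond orders in the IAO basis, at B3LYP-D3(BJ)/def2-SVP. At the transition state of the phenyl member, C9-C2 and C10-C7 are about equally far along. I compare the two members on that same measure. The two members are about the same in the share of its change in bond order that C10-C7 has made and the share of its change in bond order that C9-C2 has made, all at the transition state. And where on the path do they stand? The transition state is early in both members.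

Where does the step end? Both products hold a ring of five atoms, with the bromine on C2 and the varied group on C10. The reaction energy in electronic energy between the separate, relaxed molecules of the two sides at ωB97M-V/def2-TZVP//B3LYP-D3(BJ)/def2-SVP in the gas phase for the acetyl member, -78.1 kcal/mol, is higher than that for the phenyl member, -92.9 kcal/mol.

I come back to the transition states once more. Does the C9-C2 distance at the transition state go along with the barrier here?

In this pair the lower barrier in electronic energy above the separated molecules at ωB97M-V/def2-TZVP//B3LYP-D3(BJ)/def2-SVP in the gas phase goes with the longer C9-C2 distance at the transition state.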